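Let us put the step on the board before we say anything about energies: `C[C:9]1=[C:4](c2ccccn2)[CH2:3]C[CH2:1]1>>C[C:9]1=[CH:1]C[CH:3]=[C:4]1c1ccccn1.[H][H]`. The reactant has a five-membered ring. C9 carries a methyl group, C4 carries a pyridine ring, and the ring's double bond joins these two atoms. C3 stands next to C4 and holds H3. C1 stands next to C9 and holds H1. One further methylene group links C3 to C1.

Now read across the arrow. H3-C3 breaks. C1-H1 breaks. H3-H1 forms, and dihydrogen leaves the ring. In the drawn product, C3-C4 rises to a double bond, C9-C1 rises to a double bond, and C4-C9 drops to a single bond. The step drawn here, read from left to right, is a loss of dihydrogen from a five-membered ring (a 1,4-elimination across the ring).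

The saddle point of this step and the minima on both sides are optimised at B3LYP-D3(BJ)/def2-SVP, and every other level here is a single point on those geometries. How high is the barrier at each level? How far apart are the numbers, and which way does each shift go? The setting, unless another is named: electronic energy, B3LYP-D3(BJ)/def2-SVP, the gas phase, with a barrier measured from the reactant at its lowest located minimum.

We take the shifts before the barriers themselves. Three of the five other levels start with the same name as the geometry's own level, and we go through those in turn. In the calculation, set against B3LYP-D3(BJ)/def2-SVP, B3LYP/6-31G(d)//B3LYP-D3(BJ)/def2-SVP raises the barrier, counted from the reactant at its lowest located minimum, by 4.9 kcal/mol; both barriers are in electronic energy in the gas phase. Next in that group, set against B3LYP-D3(BJ)/def2-SVP, B3LYP/def2-SVP//B3LYP-D3(BJ)/def2-SVP raises the barrier, counted from the reactant at its lowest located minimum, by 2.2 kcal/mol; both barriers are in electronic energy in the gas phase. Third in that group, set against B3LYP-D3(BJ)/def2-SVP, B3LYP-D3(BJ)/def2-TZVP//B3LYP-D3(BJ)/def2-SVP moves the barrier, counted from the reactant at its lowest located minimum, by 0.1 kcal/mol: the two values count as about the same; both barriers are in electronic energy in the gas phase. Then come the two levels that start with other names. For the first of them, set against B3LYP-D3(BJ)/def2-SVP, M06-2X/def2-TZVP//B3LYP-D3(BJ)/def2-SVP raises the barrier, counted from the reactant at its lowest located minimum, by 4.3 kcal/mol; both barriers are in electronic energy in the gas phase. For the second, set against B3LYP-D3(BJ)/def2-SVP, PBE0-D3(BJ)/def2-SVP//B3LYP-D3(BJ)/def2-SVP moves the barrier, counted from the reactant at its lowest located minimum, by 0.7 kcal/mol: the two values count as about the same; both barriers are in electronic energy in the gas phase.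

What, then, are the barriers themselves, with the geometry's own level at the head and the others in the same order? In the calculation, on the geometries optimised at B3LYP-D3(BJ)/def2-SVP, the saddle point's and those of the minima on both sides, the barrier in electronic energy above the reactant at its lowest located minimum in the gas phase comes to 61.3 kcal/mol at B3LYP-D3(BJ)/def2-SVP, 66.2 kcal/mol at B3LYP/6-31G(d), 63.5 kcal/mol at B3LYP/def2-SVP, 61.4 kcal/mol at B3LYP-D3(BJ)/def2-TZVP, 65.6 kcal/mol at M06-2X/def2-TZVP and 62.0 kcal/mol at PBE0-D3(BJ)/def2-SVP.

That leaves the two ends of the step: `CC1=C(c2ccccn2)CCC1` on one side, `CC1=CCC=C1c1ccccn1` and `[H][H]` on the other, each relaxed as a separate molecule. What energy lies between the two sides at each level? We begin with a 33.7 kcal/mol reaction energy in electronic energy between the separate, relaxed molecules of the two sides at B3LYP-D3(BJ)/def2-SVP in the gas phase. The single points then give a 32.5 kcal/mol reaction energy in electronic energy between the separate, relaxed molecules of the two sides at B3LYP/6-31G(d)//B3LYP-D3(BJ)/def2-SVP in the gas phase. Next stands a 32.1 kcal/mol reaction energy in electronic energy between the separate, relaxed molecules of the two sides at B3LYP/def2-SVP//B3LYP-D3(BJ)/def2-SVP in the gas phase. Then comes a 30.7 kcal/mol reaction energy in electronic energy between the separate, relaxed molecules of the two sides at B3LYP-D3(BJ)/def2-TZVP//B3LYP-D3(BJ)/def2-SVP in the gas phase. The step also carries a 32.0 kcal/mol reaction energy in electronic energy between the separate, relaxed molecules of the two sides at M06-2X/def2-TZVP//B3LYP-D3(BJ)/def2-SVP in the gas phase. Finally we have a 38.0 kcal/mol reaction energy in electronic energy between the separate, relaxed molecules of the two sides at PBE0-D3(BJ)/def2-SVP//B3LYP-D3(BJ)/def2-SVP in the gas phase.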